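The question is which bonds change in the step `[CH:1]#[N+:5][S-:2].C[C:7](c1ncco1)=[O:3]>>C[C@@:7]1(c2ncco2)[CH:1]=[N:5][S:2][O:3]1`, where its barrier stands at two levels of theory within its class, and what that allows for a next step of the class. The bonds to be made are C1-C7, joining the two carbon atoms, and S2-O3, joining sulfur to oxygen. As drawn, from left to right, this step is a 1,3-dipolar cycloaddition of a nitrile sulfide to a carbonyl group. This way round is one of two ways in which these two partners could add; calculation alone does not settle which way such partners take in an experiment. The first partner, `[CH:1]#[N+:5][S-:2]`, is a linear chain of three heavy atoms: C1 bears one hydrogen and is triply bonded to N5, which has a formal positive charge and is bonded to S2, which has a formal negative charge. The second partner, `C[C:7](=[O:3])c1ncco1`, is a ketone: its carbonyl carbon C7 is doubly bonded to O3 and bears a methyl group and an oxazole ring, attached through the ring carbon that lies between the ring's nitrogen and oxygen. In the step, C7-O3 drops to a single bond, and C1-N5, drawn triple in the reactant, is drawn double in the product. The product, `C[C@@:7]1(c2ncco2)[CH:1]=[N:5][S:2][O:3]1`, has a new five-membered ring of C1, N5, S2, O3 and C7 and carries no formal charges. C7 is now a stereocentre, bearing O3, C1, the methyl group and the oxazole ring. The geometries come from B3LYP-D3(BJ)/def2-SVP; the barriers, electronic energies in the gas phase, count from the separated molecules. This step's barrier is 20.4 kcal/mol at M06-2X/def2-TZVP and 18.2 kcal/mol at ωB97M-V/def2-TZVP: it moves by -2.2 kcal/mol. That move has a median of -1.9 kcal/mol in its class (52 steps computed alike) and runs from -2.4 kcal/mol to -1.4 kcal/mol in eight of ten: this step lies inside that span. What carries over to a next step computed alike is the barrier at M06-2X/def2-TZVP plus the class's median, with an allowance of 0.5 kcal/mol, as an estimate of the barrier at ωB97M-V/def2-TZVP: in eight of ten cases or more a counted step stayed within the allowance. With no median added, this step's two barriers, 20.4 kcal/mol and 18.2 kcal/mol, are 2.2 kcal/mol apart; the sum with the median is 18.5 kcal/mol, 0.3 kcal/mol the distance left: within the allowance. None of the 52 steps counted is this step.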